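I begin with what the forecaster had in hand. It had the structures and the bonds that change, along with the level and the medium. It had no number from the calculation. I take up the same drawing: `Cc1ccc([N:5]=[N+:1]=[N-:7])cc1.C[C:3]#[CH:6]>>Cc1ccc(-[n:5]2[n:1][n:7][c:3](C)[cH:6]2)cc1`. As drawn, from left to right, this step is a 1,3-dipolar cycloaddition of an azide to an alkyne. Partner A is `Cc1ccc([N:5]=[N+:1]=[N-:7])cc1`, which bears N1, N5 and N7, and partner B is `[CH:6]#[C:3]C`, which bears C3 and C6.

I read the atoms one by one. N5 carries the benzene ring with its methyl group. N1 stands in the middle of the nitrogen chain. N7 is the open end of that chain. C6 carries a hydrogen. C3 carries a methyl group. Two bonds form: N5-C6 and N7-C3. The product holds a five-membered ring of three nitrogens and two carbons. That much I commit to from the drawing alone.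

Now the forecaster's thinking. The forecaster reasoned that two pi systems must bend and come into overlap. It reasoned that neither partner brings a strong electronic match to the other. The forecaster concluded that a real barrier would remain, even for a strongly downhill step. The forecaster judged that the two forming bonds would differ in length. It argued that C6 is the open end of the alkyne, and that N5-C6 should be the shorter bond. The forecaster expected the methyl group on C3 to get in the way of N7, which would leave N7-C3 the longer bond. The forecaster pictured a transition state midway along the path.

I turn to the calculation and take one thing at a time. The path has a single stage. The saddle point carries a single imaginary frequency of 414i cm-1. Of the stretching of the two forming bonds in the imaginary mode, N7-C3 makes up 67%.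

I measure the bond on the terminal carbon. The optimised structure has N5-C6 measuring 2.20 Å at the transition state. The forecast of 2.18 Å for N5-C6 came out 0.02 Å too short, which counts as a hit. Next comes the bond on the carbon with the methyl group. Here the geometry shows N7-C3 measuring 2.16 Å. For this second distance, the forecast of 2.30 Å for N7-C3 came out 0.14 Å too long, which counts as a hit. N5-C6 at the transition state, 2.20 Å, is longer than N7-C3, 2.16 Å. I need a yardstick for these distances. The closed ring has N5-C6 measuring 1.37 Å at the product end of the path and N7-C3 measuring 1.37 Å.

I want a second measure beside the distances. Charges are IAO charges and bond orders are Wiberg bond orders in the IAO basis, at B3LYP-D3(BJ)/def2-SVP. The new links show a bond order of 0.27 for N5-C6 at the transition state and a bond order of 0.30 for N7-C3. N5-C6 has made 22% of its change in bond order, and N7-C3 has made 23% of its change in bond order. On the look of the saddle point, the blind forecast that the transition state would be central does not hold: the transition state is early. At the transition state, N7-C3 and N5-C6 are about equally far along.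

Two bonds inside the partners deserve a look too. At the saddle point I find a bond order of 2.11 for N1-N7 at the transition state and a bond order of 2.53 for C6-C3. I check the charges next, each atom beside itself. I set N5 with a charge of -0.25 e at the reactant end of the path beside N5 with a charge of -0.17 e at the transition state. On the alkyne side I set C6 with a charge of -0.25 e at the reactant end of the path beside C6 with a charge of -0.20 e at the transition state.

Now I can move on to energies. Unless something else is named, an energy here is an electronic energy at ωB97M-V/def2-TZVP on geometries from B3LYP-D3(BJ)/def2-SVP in the gas phase and a barrier is counted from the complex of the two partners. I start with the price of bending each partner. The electronic distortion energy of partner A at B3LYP-D3(BJ)/def2-SVP in the gas phase, 19.7 kcal/mol, is larger than that of partner B, 7.9 kcal/mol. The whole balance at the saddle point is one line. The 19.7 kcal/mol of electronic energy to distort partner A, the 7.9 kcal/mol of electronic energy to distort partner B and the electronic interaction energy of -12.3 kcal/mol between them add up to the barrier of 15.3 kcal/mol in electronic energy above the separated molecules at B3LYP-D3(BJ)/def2-SVP in the gas phase. Beside it I set a barrier of 20.3 kcal/mol at B3LYP-D3(BJ)/def2-SVP in the gas phase, in electronic energy, above the complex of the two partners. The depth of the complex is no sharp number here: in a double-zeta basis close partners borrow each other's basis functions, and that lowers both the complex and the transition state by a few kcal/mol against the separated molecules.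

What does a surrounding medium do? Going from the gas phase to a conductor-like polarizable continuum model of acetonitrile at B3LYP-D3(BJ)/def2-SVP, in electronic energy, raises the barrier, counted from the separated molecules, by 1.9 kcal/mol. With the other model of that solvent, going from the gas phase to the SMD (solvation model based on density) continuum model of acetonitrile at B3LYP-D3(BJ)/def2-SVP, in electronic energy, moves the barrier, counted from the separated molecules, by 0.8 kcal/mol: the two values count as about the same.

The step from end to end comes to a reaction energy of -67.7 kcal/mol at ωB97M-V/def2-TZVP//B3LYP-D3(BJ)/def2-SVP in the gas phase, in electronic energy, between the minima at the two ends of the path. One question remains: how high is the climb? The calculation gives a barrier of 24.5 kcal/mol at ωB97M-V/def2-TZVP//B3LYP-D3(BJ)/def2-SVP in the gas phase, in electronic energy, above the complex of the two partners. The blind forecast of 26.0 kcal/mol for the barrier in electronic energy above the complex of the two partners at ωB97M-V/def2-TZVP//B3LYP-D3(BJ)/def2-SVP in the gas phase came out 1.5 kcal/mol too high, which counts as a hit.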